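The forecaster thought first of the five-membered ring in the step as drawn: `CCC(=O)[C:9]1=[C:8](C)[N:7](C)[C:1](=[O:6])[C:4]1=[O:3]>>CCC(=O)[C:9](/[C:8](C)=[N:7]/C)=[C:4]=[O:3].[C-:1]#[O+:6]`. The step drawn here, read from left to right, is a loss of carbon monoxide from a pyrrole-2,3-dione to an imidoylketene.

The drawing can be read atom by atom. The ring holds N7, C1, C4, C9 and C8. C1 carries O6 and is bonded to N7 and to C4. C4 carries O3, C9 bears the propanoyl group, C8 bears a methyl group and N7 bears another. The bonds N7-C1 and C1-C4 break, and C1 leaves with O6 as carbon monoxide, with C1-O6 rising from a double to a triple bond. In the open chain that remains, N7-C8 gains double-bond character, C9-C8 drops to a single bond and C4-C9 rises to a double bond. C4 and O3 end up in the ketene part of the product, while N7 and C8 end up in the imine part.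

The forecaster reasoned that C1-C4 would be the weak link, since two neighbouring carbonyl dipoles should repel each other. It reasoned that this bond would stretch furthest at the transition state. The forecaster expected N7-C1 to stay much tighter, because the nitrogen lone pair should tie it to the carbonyl. The forecaster argued that breaking this amide bond would bring little return until the ketene and the imine had formed, and that this would fix the height of the barrier. The forecaster concluded that the transition state would be central, with one bond nearly gone and the other only starting to yield.

Now to the computed structures, and to the bond from C1 to the ring nitrogen. This bond begins with N7-C1 at 1.40 Å at the reactant end of the path. The optimised saddle point then has N7-C1 at 2.14 Å at the transition state. The forecast of 1.62 Å for N7-C1 came out 0.52 Å too short.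

The bond between the two carbonyl carbons comes next. In the calculation it begins with C1-C4 at 1.56 Å at the reactant end of the path. The same saddle point has C1-C4 at 2.36 Å at the transition state. The forecast of 2.15 Å for C1-C4 came out 0.21 Å too short.

Lengths are one measure of how far the two bonds have come, and bond orders are a second. For this second measure, the bond orders are of Wiberg's kind, in the IAO basis and the charges are IAO charges, at B3LYP-D3(BJ)/def2-SVP. At the saddle point the two breaking bonds show an N7-C1 bond order of 0.28 at the transition state and a C1-C4 bond order of 0.19. Set side by side, the bond order of C1-C4 at the transition state, 0.19, is smaller than that of N7-C1, 0.28. Measured from the reactant, N7-C1 has made 76% of its change in bond order at the transition state, and C1-C4 has made 79% of its change in bond order. The two breaking bonds have made 78% of their change in bond order on average. The blind forecast that the transition state would be central does not hold: this is a late transition state.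

What do the other bonds of the skeleton look like at this point? The departing unit has a C1-O6 bond order of 2.35 at the transition state. The part that becomes the ketene has a C4-C9 bond order of 1.47 and a C4-O3 bond order of 2.04. The stretch of chain from N7 to C9 carries an N7-C8 bond order of 1.75 and a C9-C8 bond order of 1.06.

Charge shifts on the atoms around the breaking bonds as well. The ring nitrogen has -0.15 e on N7 at the reactant end of the path and -0.23 e on N7 at the transition state. The departing carbon has 0.38 e on C1 at the reactant end of the path and 0.16 e on C1 at the transition state. The ketone carbon that stays behind has 0.30 e on C4 at the reactant end of the path and 0.46 e on C4 at the transition state.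

What remains is the energy of the step. Here barriers are counted from the reactant at its lowest located minimum; unless something else is named they are given in electronic energy, in the gas phase, at ωB97X-D/def2-TZVP//B3LYP-D3(BJ)/def2-SVP. Between the two sides of the drawn step lies a 37.7 kcal/mol reaction energy in electronic energy between the separate, relaxed molecules of the two sides at ωB97X-D/def2-TZVP//B3LYP-D3(BJ)/def2-SVP in the gas phase. For the climb to the transition state, the calculation arrives at a barrier in electronic energy above the reactant at its lowest located minimum at ωB97X-D/def2-TZVP//B3LYP-D3(BJ)/def2-SVP in the gas phase that comes to 50.4 kcal/mol. The blind forecast of 36.0 kcal/mol for the barrier in electronic energy above the reactant at its lowest located minimum at ωB97X-D/def2-TZVP//B3LYP-D3(BJ)/def2-SVP in the gas phase came out 14.4 kcal/mol too low.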